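The step to examine is `CC(C)CC[CH2:9][c:1]1[n:7][o:5][c:8](=O)[o:3]1>>CC(C)CC[CH2:9][N:7]=[C:1]=[O:3].O=[C:8]=[O:5]`. The left side holds a five-membered ring that carries a carbonyl group and an alkyl chain. C1 bears the chain through its methylene carbon C9 and has N7 and O3 as ring neighbours; O5 links N7 to C8, and C8, the carbonyl carbon, closes the ring to O3.

What must change to reach the right side? The chain has to leave C1 for N7: C9-N7 forms and C9-C1 breaks. The ring has to open in two places: N7-O5 breaks and C8-O3 breaks. C1-O3 gains double-bond character, and so does O5-C8, which gives carbon dioxide from C8 and O5 and leaves N7, C1 and O3 in a row at the end of the chain. The step drawn here, read from left to right, is a loss of carbon dioxide from a dioxazolone to an isocyanate (the Lossen type).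

What has to be known about any barrier for this step? First, the level that it belongs to. The saddle point and the minima on both sides were optimised at B3LYP-D3(BJ)/def2-SVP, and every other level is a single point on those geometries. What follows is electronic energy at B3LYP-D3(BJ)/def2-SVP in the gas phase wherever nothing else is named, with each barrier counted from the reactant at its lowest located minimum. How high is the barrier? For the step itself the calculation gives a 38.3 kcal/mol barrier in electronic energy above the reactant at its lowest located minimum at B3LYP-D3(BJ)/def2-SVP in the gas phase.

What do the other levels give for the same saddle point? The first single point brings a 38.4 kcal/mol barrier in electronic energy above the reactant at its lowest located minimum at B3LYP/6-31G(d)//B3LYP-D3(BJ)/def2-SVP in the gas phase. Two further levels then share a functional and differ in basis set. One of them yields a 45.9 kcal/mol barrier in electronic energy above the reactant at its lowest located minimum at PBE0-D3(BJ)/def2-SVP//B3LYP-D3(BJ)/def2-SVP in the gas phase. Its partner yields a 44.2 kcal/mol barrier in electronic energy above the reactant at its lowest located minimum at PBE0-D3(BJ)/def2-TZVP//B3LYP-D3(BJ)/def2-SVP in the gas phase. The remaining level comes to a 42.0 kcal/mol barrier in electronic energy above the reactant at its lowest located minimum at ωB97M-V/def2-TZVP//B3LYP-D3(BJ)/def2-SVP in the gas phase.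

And the two ends of the step, the ring on the left against the two molecules on the right? The geometry's own level has a reaction energy in electronic energy between the separate, relaxed molecules of the two sides at B3LYP-D3(BJ)/def2-SVP in the gas phase that comes to -38.8 kcal/mol. The single points, in the same order, begin with a reaction energy in electronic energy between the separate, relaxed molecules of the two sides at B3LYP/6-31G(d)//B3LYP-D3(BJ)/def2-SVP in the gas phase that comes to -37.4 kcal/mol. Next stands a reaction energy in electronic energy between the separate, relaxed molecules of the two sides at PBE0-D3(BJ)/def2-SVP//B3LYP-D3(BJ)/def2-SVP in the gas phase that comes to -33.0 kcal/mol. Its partner has a reaction energy in electronic energy between the separate, relaxed molecules of the two sides at PBE0-D3(BJ)/def2-TZVP//B3LYP-D3(BJ)/def2-SVP in the gas phase that comes to -34.3 kcal/mol. The remaining level brings a reaction energy in electronic energy between the separate, relaxed molecules of the two sides at ωB97M-V/def2-TZVP//B3LYP-D3(BJ)/def2-SVP in the gas phase that comes to -35.6 kcal/mol.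

What separates each single-point barrier from the barrier at the geometry's own level? Take the levels in the same order once again. Going from B3LYP-D3(BJ)/def2-SVP to B3LYP/6-31G(d)//B3LYP-D3(BJ)/def2-SVP, in electronic energy in the gas phase, moves the barrier, counted from the reactant at its lowest located minimum, by 0.2 kcal/mol, which counts as about the same. Next, going from B3LYP-D3(BJ)/def2-SVP to PBE0-D3(BJ)/def2-SVP//B3LYP-D3(BJ)/def2-SVP, in electronic energy in the gas phase, raises the barrier, counted from the reactant at its lowest located minimum, by 7.6 kcal/mol. With the second basis set, going from B3LYP-D3(BJ)/def2-SVP to PBE0-D3(BJ)/def2-TZVP//B3LYP-D3(BJ)/def2-SVP, in electronic energy in the gas phase, raises the barrier, counted from the reactant at its lowest located minimum, by 5.9 kcal/mol. For the remaining level, going from B3LYP-D3(BJ)/def2-SVP to ωB97M-V/def2-TZVP//B3LYP-D3(BJ)/def2-SVP, in electronic energy in the gas phase, raises the barrier, counted from the reactant at its lowest located minimum, by 3.7 kcal/mol.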